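In `Clc1ccccc1[N:4]=[N+:7]=[N-:9].COC[C:2]#[CH:6]>>COC[c:2]1[n:9][n:7][n:4](-c2ccccc2Cl)[cH:6]1`, N4 carries a benzene ring with chlorine on the neighbouring ring carbon, C2 carries a methoxymethyl group, and C6 carries a hydrogen atom. N7 stands between N4 and N9, and N9 is the terminal nitrogen.

As drawn, from left to right, this step is a 1,3-dipolar cycloaddition of an azide to an alkyne.

Partner A is `[N-:9]=[N+:7]=[N:4]c1ccccc1Cl`, which bears N4, N7 and N9, and partner B is `[CH:6]#[C:2]COC`, which bears C2 and C6.

Which bonds have to form? N4-C6 forms and N9-C2 forms, and each new bond joins partner A to partner B. The drawn product holds a five-membered ring. In what follows, by bond order is meant the Wiberg bond order in the IAO basis, by charge the IAO charge, at B3LYP-D3(BJ)/def2-SVP.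

What might be read from these structures alone? The forecaster reasoned that neither partner was strongly polarized. It thought that the azide had to bend and that the alkyne had to distort from linearity. The forecaster argued that such an addition would be intrinsically slow. It judged the methoxymethyl group a weak substituent. It expected a barrier like that of a plain aryl azide adding to a terminal alkyne.

The forecaster expected the two forming bonds to be unequal at the transition state. It pictured N4 reaching the open terminal carbon C6. It pictured N9 having to reach the substituted carbon C2. N4-C6 should then be the shorter distance, and N9-C2 should lag. The forecaster concluded that the shorter bond would have moved further in bond order, and that N4-C6 would be ahead.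

How long are the two forming bonds at the saddle point? The optimised structure has 2.19 Å for N4-C6 and 2.15 Å for N9-C2 at the transition state. The forecast of 2.17 Å for N4-C6 is 0.02 Å shorter than the calculated value and counts as a hit. The forecast of 2.30 Å for N9-C2 is 0.15 Å longer than the calculated value and counts as a hit.

How far has each bond come? The calculation finds an N4-C6 bond order of 0.27 and an N9-C2 bond order of 0.31. N4-C6 has made 22% of its change in bond order, and N9-C2 has made 23% of its change in bond order. On the relative progress of the two bonds, the blind forecast that N4-C6 would be further along than N9-C2 at the transition state does not hold: at the transition state, N9-C2 and N4-C6 are about equally far along.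

Where between reactant and product does this point lie? This is an early transition state, and along the path the bonds change in one stage.

Which partner gives up electrons on the way there? Partner B has given up 0.03 e of charge at the transition state, and partner A has taken up 0.03 e of charge at the transition state.

How high is the barrier? Energies are given in electronic energy at ωB97M-V/def2-TZVP//B3LYP-D3(BJ)/def2-SVP in the gas phase and a barrier is counted from the separated molecules, unless something else is named. The climb comes out as a 16.7 kcal/mol barrier above the separated molecules, in electronic energy at ωB97M-V/def2-TZVP//B3LYP-D3(BJ)/def2-SVP in the gas phase. The blind forecast of 26.0 kcal/mol for the barrier in electronic energy above the separated molecules at ωB97M-V/def2-TZVP//B3LYP-D3(BJ)/def2-SVP in the gas phase lies 9.3 kcal/mol over the calculated value.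

What does it cost to bend each partner into shape? The 17.5 kcal/mol of electronic energy to distort partner A, the 7.0 kcal/mol of electronic energy to distort partner B and the electronic interaction energy of -12.8 kcal/mol between them add up to the barrier of 11.7 kcal/mol in electronic energy above the separated molecules at B3LYP-D3(BJ)/def2-SVP in the gas phase. Set side by side, the electronic distortion energy of partner B at B3LYP-D3(BJ)/def2-SVP in the gas phase, 7.0 kcal/mol, is smaller than that of partner A, 17.5 kcal/mol.

Where does the step end? The drawn product `COCc1cn(-c2ccccc2Cl)nn1` stands at a reaction energy of -74.8 kcal/mol between the separate, relaxed molecules of the two sides, in electronic energy at ωB97M-V/def2-TZVP//B3LYP-D3(BJ)/def2-SVP in the gas phase.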